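The question is which bonds change in the step `[CH:6]#[N+:4][O-:3].COC(=O)[C:8](F)=[CH2:2]>>COC(=O)[C@:8]1(F)[O:3][N:4]=[CH:6][CH2:2]1`, and how high its barrier is from one setting of the calculation to the next.

The ring in which the bonds change has five atoms at the saddle point: C6, N4 and O3 of the nitrile oxide `[CH:6]#[N+:4][O-:3]`, and C2 and C8 of the alkene `[CH2:2]=[C:8](F)C(=O)OC`. The nitrile oxide is an unbranched chain of three heavy atoms: C6 carries one hydrogen and a triple bond to N4, N4 bears a formal positive charge, and O3 bears a formal negative charge. The alkene contributes its two doubly bonded carbons: C2 is a bare methylene end, and C8 carries the fluorine and the methyl ester group. The two ends of the chain take up these two carbons, and the drawn product says which goes where: C6 is bonded to C2, and O3 is bonded to C8. N4 stands in the middle of the chain and takes no new bond. Thus C6-C2 forms and O3-C8 forms in the same step. C6-N4 drops to a double bond, and C2-C8 drops to a single bond. The product `COC(=O)[C@@:8]1(F)[CH2:2][CH:6]=[N:4][O:3]1` is an isoxazoline, a five-membered ring of one oxygen, one nitrogen and three carbons. Going round it, O3 is joined to N4, N4 to C6 by a double bond, C6 to C2, C2 to C8, and C8 back to O3. Neither N4 nor O3 bears a formal charge in the product. At the transition state of this step the ester carbonyl group is s-cis to the reacting C2-C8 double bond.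

Energies are electronic, at B3LYP-D3(BJ)/def2-SVP; the barrier is counted from the complex of the two partners; each number in a solvent rests on single points at the gas-phase geometries and is set against the gas phase; 0.5 kcal/mol or less counts as about the same. For this addition the calculation gives a barrier of 13.4 kcal/mol in the gas phase. The conductor-like model lowers the barrier by 0.6 kcal/mol in acetonitrile and lowers it by 0.3 kcal/mol in toluene: the second counts as about the same as in the gas phase. The ester group and the fluorine stand on C8 as drawn, outside the ring of the product. SMD lowers the barrier by 1.3 kcal/mol in acetonitrile and lowers it by 0.6 kcal/mol in toluene. C6 and C2 bear hydrogens alone outside that ring. For acetonitrile SMD leaves the barrier 0.7 kcal/mol below the conductor-like model's, the larger of the two gaps between the models. Charges are IAO charges. The labelled atoms are C6, N4 and O3 of the nitrile oxide and C2 and C8 of the alkene, and at them C6-C2 and O3-C8 form, C6-N4 drops to a double bond and C2-C8 drops to a single bond. Signs aside, the labelled atoms bear 0.19 e less charge at the transition state than at the reactant end of the path. Take 100 steps computed alike whose labelled atoms bear over 0.10 e less charge, signs aside, at the transition state: acetonitrile in the conductor-like model lowers the barrier in 31 of them, leaves it about the same in 36 and raises it in 33; this step is among the 31 with the lower barrier; in SMD acetonitrile lowers this step's barrier.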